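Begin at the reactant end of the path, before any bond has started to change. What do you have in front of you? One molecule, and here is the step as drawn: `COCc1ccc(-[c:6]2[n:2][s:3][c:4](=O)[o:8]2)cc1>>COCc1ccc([C:6]#[N+:2][S-:3])cc1.O=[C:4]=[O:8]`. As drawn, from left to right, this step is a loss of carbon dioxide from a 1,3,4-oxathiazol-2-one to a nitrile sulfide.

Now read the reactant atom by atom. Its heterocycle has five ring atoms, and you can walk round it by label: C6, N2, S3, C4, O8, and back to C6. What sits on those atoms? C4 carries a carbonyl oxygen outside the ring, an atom with no label of its own, and C4 is bonded to S3 on one side and to O8 on the other. C6 is the other ring carbon. It is bonded to N2 and O8, and it bears a benzene ring. That benzene ring carries a methoxymethyl group at the para position, so a methylene stands between the benzene ring and the ether oxygen. N2, S3 and O8 carry nothing beyond their neighbours in the ring.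

Which bonds have to change? Set the two sides of the arrow against each other. On the right you find two molecules, so the ring must open at two places. C6-O8 breaks, and S3-C4 breaks. Does any new bond form between atoms that were apart on the left? None does: this step has two bonds that break and none that forms.

Where does each atom go? C4 leaves with O8 and the carbonyl oxygen as carbon dioxide, and C4-O8 gains double-bond character, so that C4 is drawn with two double bonds. C6 stays with N2 and with its benzene ring, and C6-N2 is drawn as a triple bond in the product. N2 stays bonded to S3, which now stands at the end of the chain. The nitrile sulfide is drawn with a formal positive charge on N2 and a formal negative charge on S3. The benzene ring and the methoxymethyl group are drawn alike on both sides of the arrow.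

How far a bond has come means the share that it has made of its change in Wiberg bond order between the path's two ends; energies are electronic, at B3LYP-D3(BJ)/def2-SVP, in the gas phase, counted from the minimum at the reactant end of the path. 33.7 kcal/mol up to the saddle point, +8.5 kcal/mol from end to end of the path. The saddle point has C6-O8 at 2.05 Å (bond order 0.27) and S3-C4 at 2.20 Å (bond order 0.52). 62%: so far, on the mean, the two breaking bonds have come at the saddle point; over 201 steps of the class, computed alike, the median is 62%, and the middle eight tenths run from 61% to 63%: this step lies at that median. These steps split at their median reaction energy, +8.4 kcal/mol: the less uphill half has its saddle points at a median of 62%, the other half at 62%: within a point of each other: in this class the two halves do not part; this step is of the more uphill half. Its class beside two others computed alike, in the order of their median reaction energies; each gives that median and the median of how far the bonds have come at the saddle points: a 1,3-dipolar cycloaddition of a nitrone to an alkyne, 229 steps: -43.2 kcal/mol, 31%; a [3,3]-sigmatropic rearrangement of an allylic imidate to an amide (the Overman type), 97 steps: -19.2 kcal/mol, 45%; this step's class, 201 steps: +8.4 kcal/mol, 62%. Over the steps of this step's class the bond in C6-O8's place is the further along at the saddle point in 100 of every 100, the one in S3-C4's place in 0; in 0 the two are level or no call can be made; in this step C6-O8 is the further along. Within one point of the median of this step's class: there lie eight of ten or more of its steps, and so much a next step of the class has to allow for. On the same geometries the more reliable ωB97M-V/def2-TZVP gives this step a barrier of 41.3 kcal/mol. ωB97M-V/def2-TZVP also gives this step a reaction energy of +17.3 kcal/mol, though it may overshoot there. At ωB97M-V/def2-TZVP the median reaction energy for this step's class would be about +17 kcal/mol in place of +8.4 kcal/mol.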